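Which bonds have to be made and broken in `F[C:5]([CH:1]=[CH2:3])=[CH2:2].COC(=O)[C:9](SC)=[CH2:7]>>COC(=O)[C@:9]1(SC)[CH2:2][C:5](F)=[CH:1][CH2:3][CH2:7]1`? Read from the drawing, two new bonds form, C3-C7 and C2-C9, and no atom leaves either molecule. The remaining changes are among the double bonds: C3-C1 drops to a single bond, C5-C2 drops to a single bond, C7-C9 drops to a single bond, and C1-C5 rises to a double bond. The product is a six-membered ring, with the fluorine on C5 and with the ester group and the sulfur-bound methyl group both on C9.

The step drawn here, read from left to right, is a Diels-Alder reaction.

A sceptic asks first where the structures come from. The saddle point and the minima on both sides were optimised at B3LYP-D3(BJ)/def2-SVP in gas phase. At the saddle point the reacting atoms form a ring of six atoms, in an exo arrangement, with the ester carbonyl group s-cis to the reacting double bond beside it. Every other level here is a single point on those geometries. Two things have to be known. How high is the barrier at each level? And by how much does the number differ from one level to the next?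

Unless the sentence names something else, read every energy as electronic energy at B3LYP-D3(BJ)/def2-SVP in the gas phase and every barrier as measured from the separated molecules. What does the optimisation level itself say? The calculation gives a 7.4 kcal/mol barrier above the separated molecules, in electronic energy at B3LYP-D3(BJ)/def2-SVP in the gas phase.

What appears with the basis set kept and the dispersion term removed? A single point yields an 18.7 kcal/mol barrier above the separated molecules, in electronic energy at B3LYP/def2-SVP//B3LYP-D3(BJ)/def2-SVP in the gas phase. And with the dispersion term back and the basis set changed? Those structures then carry an 11.4 kcal/mol barrier above the separated molecules, in electronic energy at B3LYP-D3(BJ)/def2-TZVP//B3LYP-D3(BJ)/def2-SVP in the gas phase. What remains is a level that differs in both functional and basis set, and there the result is a 13.1 kcal/mol barrier above the separated molecules, in electronic energy at M06-2X/6-311+G(d,p)//B3LYP-D3(BJ)/def2-SVP in the gas phase.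

The barrier is one end of the question; what about the product side? The starting figure is a reaction energy that comes to -48.1 kcal/mol between the separate, relaxed molecules of the two sides, in electronic energy at B3LYP-D3(BJ)/def2-SVP in the gas phase. Without the dispersion term, the calculation has a reaction energy that comes to -37.9 kcal/mol between the separate, relaxed molecules of the two sides, in electronic energy at B3LYP/def2-SVP//B3LYP-D3(BJ)/def2-SVP in the gas phase. The changed basis set brings a reaction energy that comes to -39.7 kcal/mol between the separate, relaxed molecules of the two sides, in electronic energy at B3LYP-D3(BJ)/def2-TZVP//B3LYP-D3(BJ)/def2-SVP in the gas phase. The remaining level brings a reaction energy that comes to -48.8 kcal/mol between the separate, relaxed molecules of the two sides, in electronic energy at M06-2X/6-311+G(d,p)//B3LYP-D3(BJ)/def2-SVP in the gas phase.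

Now the second question, taken in the same order: how large is each shift in the barrier? From B3LYP-D3(BJ)/def2-SVP to B3LYP/def2-SVP//B3LYP-D3(BJ)/def2-SVP the barrier, counted from the separated molecules, rises by 11.3 kcal/mol; both barriers are in electronic energy in the gas phase. Next, from B3LYP-D3(BJ)/def2-SVP to B3LYP-D3(BJ)/def2-TZVP//B3LYP-D3(BJ)/def2-SVP the barrier, counted from the separated molecules, rises by 4.0 kcal/mol; both barriers are in electronic energy in the gas phase. For the remaining level, from B3LYP-D3(BJ)/def2-SVP to M06-2X/6-311+G(d,p)//B3LYP-D3(BJ)/def2-SVP the barrier, counted from the separated molecules, rises by 5.7 kcal/mol; both barriers are in electronic energy in the gas phase.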